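`C[CH:8]=[N+:9]=[N-:2].c1coc([C:7]#[CH:3])n1`

Let us start with the ring in which the bonds change: at the saddle point five atoms, C8, N9, N2, C7 and C3, stand in it, and the reaction on the board is `C[CH:8]=[N+:9]=[N-:2].c1coc([C:7]#[CH:3])n1>>C[C@H:8]1[N:9]=[N:2][C:7](c2ncco2)=[CH:3]1`.

As drawn, from left to right, this step is a 1,3-dipolar cycloaddition of a diazo compound to an alkyne.

Reading the drawing, C8 carries the methyl group, C7 carries the oxazole ring and C3 carries a hydrogen. C8-C3 forms on one side of the ring, and N2-C7 forms on the other. C8-N9 drops to a single bond. C3-C7 is drawn triple on the left and double on the right.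

We optimise the saddle point and the minima on both sides at B3LYP-D3(BJ)/def2-SVP, and every other level is a single point on those geometries. So we have two questions for the board. How high is this barrier from level to level? And what reaction energy goes with each level?

The level here is B3LYP-D3(BJ)/def2-SVP in the gas phase and the kind of energy electronic energy, save where another is named; a barrier is measured from the separated molecules. Our reference entry is a barrier of 8.3 kcal/mol above the separated molecules, in electronic energy at B3LYP-D3(BJ)/def2-SVP in the gas phase.

Now we go through the other entries. The calculation gives a barrier of 12.3 kcal/mol above the separated molecules, in electronic energy at B3LYP/6-31G(d)//B3LYP-D3(BJ)/def2-SVP in the gas phase. Beneath it we write a barrier of 6.9 kcal/mol above the separated molecules, in electronic energy at B3LYP-D3(BJ)/6-31G(d)//B3LYP-D3(BJ)/def2-SVP in the gas phase. Then comes a barrier of 8.6 kcal/mol above the separated molecules, in electronic energy at PBE0-D3(BJ)/def2-TZVP//B3LYP-D3(BJ)/def2-SVP in the gas phase. The board also gets a barrier of 12.7 kcal/mol above the separated molecules, in electronic energy at M06-2X/def2-TZVP//B3LYP-D3(BJ)/def2-SVP in the gas phase. Our final barrier entry is a barrier of 11.3 kcal/mol above the separated molecules, in electronic energy at ωB97X-D/def2-SVP//B3LYP-D3(BJ)/def2-SVP in the gas phase.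

Now the reaction energies. Our reference entry here is a -58.5 kcal/mol reaction energy between the separate, relaxed molecules of the two sides, in electronic energy at B3LYP-D3(BJ)/def2-SVP in the gas phase. In the same order, we find a -56.9 kcal/mol reaction energy between the separate, relaxed molecules of the two sides, in electronic energy at B3LYP/6-31G(d)//B3LYP-D3(BJ)/def2-SVP in the gas phase. Beneath it stands a -62.4 kcal/mol reaction energy between the separate, relaxed molecules of the two sides, in electronic energy at B3LYP-D3(BJ)/6-31G(d)//B3LYP-D3(BJ)/def2-SVP in the gas phase. Then we have a -64.6 kcal/mol reaction energy between the separate, relaxed molecules of the two sides, in electronic energy at PBE0-D3(BJ)/def2-TZVP//B3LYP-D3(BJ)/def2-SVP in the gas phase. The calculation also yields a -57.2 kcal/mol reaction energy between the separate, relaxed molecules of the two sides, in electronic energy at M06-2X/def2-TZVP//B3LYP-D3(BJ)/def2-SVP in the gas phase. We close this column with a -64.8 kcal/mol reaction energy between the separate, relaxed molecules of the two sides, in electronic energy at ωB97X-D/def2-SVP//B3LYP-D3(BJ)/def2-SVP in the gas phase.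

Let us return to the barrier and take the shifts against the reference entry, in the same order.

In electronic energy in the gas phase, the change from B3LYP-D3(BJ)/def2-SVP to B3LYP/6-31G(d)//B3LYP-D3(BJ)/def2-SVP raises the barrier, counted from the separated molecules, by 4.0 kcal/mol. Then, in electronic energy in the gas phase, the change from B3LYP-D3(BJ)/def2-SVP to B3LYP-D3(BJ)/6-31G(d)//B3LYP-D3(BJ)/def2-SVP lowers the barrier, counted from the separated molecules, by 1.4 kcal/mol. Next on the board, in electronic energy in the gas phase, the change from B3LYP-D3(BJ)/def2-SVP to PBE0-D3(BJ)/def2-TZVP//B3LYP-D3(BJ)/def2-SVP moves the barrier, counted from the separated molecules, by 0.3 kcal/mol, which counts as about the same. We continue: in electronic energy in the gas phase, the change from B3LYP-D3(BJ)/def2-SVP to M06-2X/def2-TZVP//B3LYP-D3(BJ)/def2-SVP raises the barrier, counted from the separated molecules, by 4.4 kcal/mol. And finally, in electronic energy in the gas phase, the change from B3LYP-D3(BJ)/def2-SVP to ωB97X-D/def2-SVP//B3LYP-D3(BJ)/def2-SVP raises the barrier, counted from the separated molecules, by 3.0 kcal/mol.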